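`Fc1cc(F)cc([C@H:3]([CH:2]=[CH2:4])[O:9][C:5](C(Cl)(Cl)Cl)=[NH:6])c1`

N6-C4 has to be made and O9-C3 has to be broken in this reaction: `Fc1cc(F)cc([C@H:3]([CH:2]=[CH2:4])[O:9][C:5](C(Cl)(Cl)Cl)=[NH:6])c1>>Fc1cc(F)cc(/[CH:3]=[CH:2]\[CH2:4][NH:6][C:5](C(Cl)(Cl)Cl)=[O:9])c1`.

The step drawn here, read from left to right, is a [3,3]-sigmatropic rearrangement of an allylic imidate to an amide (the Overman type).

The molecule on the left is the imidate, open-chain in its reacting part, with no new ring to account for. Its C3 is a stereocentre carrying one hydrogen, a phenyl ring with two fluorines, each meta to C3, and a vinyl group made of C2 and C4. C2 bears one hydrogen, and C4 is a methylene end, double-bonded to C2. O9 links C3 to C5. C5 carries a trichloromethyl group and is double-bonded to N6, which bears one hydrogen. Read along the molecule, the reacting atoms make a chain of six: C4, C2, C3, O9, C5, N6, with a double bond at each end of the chain. Its two end atoms, N6 and C4, are the pair joined by the new bond N6-C4. O9-C3, in the middle of the chain, breaks.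

The molecule on the right is the amide. C5-O9 rises to a double bond, which gives a carbonyl group at C5, and N6-C5 drops to a single bond. N6 now links C5 to C4, and C4 is a methylene group. C2-C4 drops to a single bond, and C3-C2 rises to a double bond. C3 is now an alkene carbon bearing the aryl ring and one hydrogen, and the stereocentre of the left side is gone. As drawn, the aryl ring and C4 stand cis across this double bond.

Each reaction energy is taken between the reactant and the product, each at its lowest located minimum; the energies are electronic, in the gas phase; both levels are run on one set of geometries, from B3LYP-D3(BJ)/def2-SVP.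

The reaction energy of this step is -22.3 kcal/mol at B3LYP-D3(BJ)/def2-SVP, -19.9 kcal/mol at B3LYP-D3(BJ)/def2-TZVP; that is a shift of +2.4 kcal/mol.

Among the 279 steps counted for this class, the same change of level shifts the reaction energy by +1.6 kcal/mol in the median, by +0.6 kcal/mol to +2.5 kcal/mol in eight of ten; this step, one of those counted, lies inside that span.

As to a further step of the class, add 1.6 kcal/mol to the value at B3LYP-D3(BJ)/def2-SVP, and the result estimates its reaction energy at B3LYP-D3(BJ)/def2-TZVP; the margin is 1.0 kcal/mol, that span's farthest reach from its median; the margin tells how well the one level can stand in for the other in this class, not how accurate either is.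

This step by the rule: -22.3 kcal/mol plus 1.6 kcal/mol comes to -20.7 kcal/mol; the calculation at B3LYP-D3(BJ)/def2-TZVP has -19.9 kcal/mol, a gap of 0.8 kcal/mol, inside the margin.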